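What is the barrier of the step `COC/[CH:5]=[CH:8]/[CH:7]=[CH2:2].CO/[CH:6]=[CH:9]/C#N>>COC[C@@H:5]1[CH:8]=[CH:7][CH2:2][C@H:9](C#N)[C@H:6]1OC`, how long are the two forming bonds at its transition state, and how far along the path does that transition state stand?

The forecaster reasoned that the alkene with a methoxy group on C6 and a cyano group on C9 would be somewhat sluggish. It thought that the methoxy group would feed electron density toward C9 and would partly cancel the activation from the cyano group. As drawn, from left to right, this step is a Diels-Alder reaction. Partner A is `[CH2:2]=[CH:7]/[CH:8]=[CH:5]/COC`, which bears C2, C5, C7 and C8, and partner B is `CO/[CH:6]=[CH:9]/C#N`, which bears C6 and C9. In the drawing, C2 is the unsubstituted methylene end of partner A, C5 bears the methoxymethyl group, and C8 and C7 are the two inner carbons. Two bonds form, C2-C9 and C5-C6, and these close a six-membered ring that carries the methoxymethyl group on C5, the methoxy group on C6 and the cyano group on C9. In the same step C7-C8 rises to a double bond, while C2-C7, C8-C5 and C9-C6 each drop to a single bond. The step runs through the endo transition state, with the cyano group as the reference group, and the reacting atoms form a ring of six atoms there.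

The forecaster judged the methoxymethyl group on C5 to be a weak donor of the alkyl type, and it inferred that C2 would be the more nucleophilic end of partner A. It argued that the cyano group would make C9 electrophilic, so that electronics should pair C2 with C9, but this premise is mistaken: the cyano group makes the far carbon, C6, the electrophilic end. From its mistaken premise, the forecaster concluded that C2-C9 would be the more advanced of the two forming bonds. C5-C6 would link two substituted carbons, and on the same premise the forecaster expected poorer orbital matching to delay it. It expected a short C2-C9 and a clearly longer C5-C6 at the transition state. The forecaster reasoned that the methoxy group on C6 would add to the barrier of an alkene activated by the cyano group alone. One bond should be advanced and the other should trail. The forecaster concluded that the transition state would be central overall.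

The calculation settles the geometry next. The optimised saddle point carries a single imaginary frequency of 550i cm-1. Along the path the bonds change in one stage, and along the path C5-C6 and C2-C9 change together. Its geometry has a C2-C9 distance of 2.24 Å at the transition state. The forecast of 2.15 Å for C2-C9 is 0.09 Å shorter than the calculated value and counts as a hit. The other new bond stands at a C5-C6 distance of 2.18 Å. The forecast of 2.45 Å for C5-C6 is 0.27 Å longer than the calculated value. Side by side, C5-C6 at the transition state, 2.18 Å, is shorter than C2-C9, 2.24 Å. The forecast that C2-C9 would be the shorter, more advanced bond does not hold. The product end fixes the scale, with a C2-C9 distance of 1.55 Å at the product end of the path and a C5-C6 distance of 1.55 Å.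

How far have the bonds come at this point? For this question, charges are IAO charges and bond orders are Wiberg bond orders in the IAO basis, at B3LYP-D3(BJ)/def2-SVP. The two forming bonds stand at C2-C9 with a bond order of 0.37 at the transition state and C5-C6 with a bond order of 0.39. Within partner A the same point shows C7-C8 with a bond order of 1.41, C2-C7 with a bond order of 1.47 and C8-C5 with a bond order of 1.44. Partner B has C9-C6 with a bond order of 1.34. C2-C9 has covered 38% of the way to its product bond order, and C5-C6 has covered 40% of the way to its product bond order. The two forming bonds have made 39% of their change in bond order on average, with a synchronicity of 0.97 at the transition state. The blind forecast that the transition state would be central does not hold: this is an early transition state. Between the two molecules, partner A has given up 0.06 e of charge at the transition state, and partner B has taken up 0.06 e of charge at the transition state.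

The energies remain, and here unless something else is named, an energy here is an electronic energy at ωB97M-V/def2-TZVP on geometries from B3LYP-D3(BJ)/def2-SVP in the gas phase and a barrier is counted from the separated molecules. Over the whole step the two sides differ by a reaction energy of -42.2 kcal/mol between the separate, relaxed molecules of the two sides, in electronic energy at ωB97M-V/def2-TZVP//B3LYP-D3(BJ)/def2-SVP in the gas phase. Deforming each partner to its saddle-point shape has a cost, and the electronic distortion energy of partner B at B3LYP-D3(BJ)/def2-SVP in the gas phase, 14.0 kcal/mol, is smaller than that of partner A, 24.4 kcal/mol. With the interaction between the partners included, the 24.4 kcal/mol of electronic energy to distort partner A, the 14.0 kcal/mol of electronic energy to distort partner B and the electronic interaction energy of -19.4 kcal/mol between them add up to the barrier of 19.0 kcal/mol in electronic energy above the separated molecules at B3LYP-D3(BJ)/def2-SVP in the gas phase. The height asked for in the question comes to a barrier of 25.6 kcal/mol above the separated molecules, in electronic energy at ωB97M-V/def2-TZVP//B3LYP-D3(BJ)/def2-SVP in the gas phase. The blind forecast of 24.0 kcal/mol for the barrier in electronic energy above the separated molecules at ωB97M-V/def2-TZVP//B3LYP-D3(BJ)/def2-SVP in the gas phase lies 1.6 kcal/mol under the calculated value and counts as a hit.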